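`Fc1ccc([C:6]#[N+:3][O-:7])cc1.C[C:2]#[CH:1]`

Both reactions start from the same nitrile oxide, `Fc1ccc([C:6]#[N+:3][O-:7])cc1`, in which a fluorophenyl ring is bonded to C6, C6 is triply bonded to N3, and N3 carries the oxygen O7. N3 bears a formal positive charge and O7 a formal negative one. The partner is a terminal alkyne with a hydrogen on C1: in the methyl member, `C[C:2]#[CH:1]`, a methyl group sits on C2, and in the ethoxy member, `CCO[C:2]#[CH:1]`, an ethoxy group sits there, bonded through its oxygen. The reaction as drawn for the methyl member is `Fc1ccc([C:6]#[N+:3][O-:7])cc1.C[C:2]#[CH:1]>>C[c:2]1[o:7][n:3][c:6](-c2ccc(F)cc2)[cH:1]1`. Two bonds form, C6-C1 and O7-C2, and the atoms C6, N3, O7, C2 and C1 make up the ring of the product, `C[c:2]1[cH:1][c:6](-c2ccc(F)cc2)[n:3][o:7]1` in one case and `CCO[c:2]1[cH:1][c:6](-c2ccc(F)cc2)[n:3][o:7]1` in the other. The one change stands directly on C2, an atom that gains a bond, and next to C1, the other alkyne carbon, which gains one as well.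

From the structures alone, an ethoxy group on C2 should donate strongly through its oxygen lone pair. That donation would push electron density onto the remote C1 and leave C2 poorer in electrons. A methyl group was expected to donate only weakly, in the same direction. The forecaster reasoned that a nucleophilic C1 would reach toward an electrophilic C6. The forecaster expected charge transfer from the enriched alkyne to stabilise the ethoxy transition state. The forecaster expected the ethoxy alkyne to have the lower barrier, and it guessed a figure for the gap.

What follows is electronic energy at ωB97M-V/def2-TZVP on geometries from B3LYP-D3(BJ)/def2-SVP in the gas phase wherever nothing else is named, with each barrier counted from the separated molecules. As to the direction, the blind forecast that the ethoxy member would have the lower barrier holds: the barrier in electronic energy above the separated molecules at ωB97M-V/def2-TZVP//B3LYP-D3(BJ)/def2-SVP in the gas phase for the methyl member, 14.8 kcal/mol, is higher than that for the ethoxy member, 13.1 kcal/mol. The size of the gap: the blind forecast of 3.0 kcal/mol for the gap by which the ethoxy member would lie below the other, both barriers taken in electronic energy above the separated molecules at ωB97M-V/def2-TZVP//B3LYP-D3(BJ)/def2-SVP in the gas phase, came out 1.3 kcal/mol too large, which counts as a hit. In the calculation, the barrier in electronic energy above the separated molecules at ωB97M-V/def2-TZVP//B3LYP-D3(BJ)/def2-SVP in the gas phase of the ethoxy member lies 1.7 kcal/mol below that of the methyl member. Beside it stands a second comparison, in which the barrier in electronic energy above the separated molecules at B3LYP-D3(BJ)/def2-SVP in the gas phase for the methyl member, 10.6 kcal/mol, is higher than that for the ethoxy member, 7.5 kcal/mol.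

Attention now turns to the two transition states, where the reacting atoms form a ring of five atoms. Bond orders are Wiberg bond orders in the IAO basis and charges are IAO charges, at B3LYP-D3(BJ)/def2-SVP. The group was changed on C2. The bond to ask about next is O7-C2, which closes on that atom. O7-C2 at the transition state of the methyl member, 2.40 Å, is shorter than that bond at the transition state of the ethoxy member, 2.72 Å. The other new bond, C6-C1, closes at the terminal carbon C1. C6-C1 at the transition state of the methyl member, 2.21 Å, is longer than that bond at the transition state of the ethoxy member, 2.16 Å. Along the path, the transition state is early in both members.

The charges at the reacting atoms come next, beginning with the alkyne carbons. The charge on C2 at the transition state of the methyl member, 0.03 e, is more negative than that at the transition state of the ethoxy member, 0.19 e, and the charge on C1 at the transition state of the ethoxy member, -0.34 e, is more negative than that at the transition state of the methyl member, -0.26 e. The nitrile oxide atoms that gain bonds are O7 and C6. The charge on O7 at the transition state of the ethoxy member, -0.38 e, is more negative than that at the transition state of the methyl member, -0.32 e, while the charge on C6 at the transition state of the methyl member, 0.03 e, and that at the transition state of the ethoxy member, 0.05 e, are about the same. At the end of the step, the reaction energy in electronic energy between the separate, relaxed molecules of the two sides at ωB97M-V/def2-TZVP//B3LYP-D3(BJ)/def2-SVP in the gas phase for the methyl member, -85.7 kcal/mol, is higher than that for the ethoxy member, -94.6 kcal/mol.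

Does the O7-C2 distance at the transition state go along with the barrier here?

In this pair the lower barrier in electronic energy above the separated molecules at ωB97M-V/def2-TZVP//B3LYP-D3(BJ)/def2-SVP in the gas phase goes with the longer O7-C2 distance at the transition state.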